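Which bonds change in `C[N+:7]([B-:2](F)(F)[CH2:5][C:1](C(F)F)=[CH2:4])=[CH2:3]>>C[N:7]([B:2](F)F)[CH2:3][CH2:4][C:1](C(F)F)=[CH2:5]`, and what reaction energy does the calculation give for that step?

Start with what has to be made and broken: C4-C3 is the new bond, and C5-B2 is lost. As drawn, from left to right, this step is a transfer of the allyl group from boron to the imine carbon within the adduct of an allylborane with an imine, over a ring of six, giving an aminoborane.

Let us read the two sides slowly. The left side is a single molecule, the adduct, in which B2 bears a negative formal charge and N7 a positive one. Its imine part is the double bond N7-C3, with C3 as a methylene carbon. Its allyl part is attached to B2 through the methylene carbon C5, which is joined to C1, and C4-C1 is the double bond, with C4 as a methylene end. Two fluorine atoms sit on B2, a methyl group sits on N7, and a difluoromethyl group sits on C1.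

The right side is again a single molecule, the aminoborane, and no atom in it bears a formal charge. C1-C5 rises to a double bond, C4-C1 drops to a single bond, and N7-C3 drops to a single bond. On this side C5 is the methylene end of the double bond, and B2 and N7 each have three single bonds.

Both reaction energies are taken between the reactant and the product, each at its lowest located minimum, the reactant side's energy being taken off the product side's; in this class one molecule becomes another; energies, geometries and harmonic frequencies alike come from B3LYP-D3(BJ)/def2-SVP, gas phase; each species counts as an ideal gas at 1 atm, 298.15 K; what is called the entropy term is minus the temperature times the change of entropy: plus where entropy is lost, minus where it is gained. This step's reaction energy: -21.7 kcal/mol in electronic energy, -20.0 kcal/mol in free energy; the correction is +1.7 kcal/mol. The correction splits into +1.9 kcal/mol from zero-point energy and thermal enthalpy and -0.2 kcal/mol from the entropy term. Over 17,607 computed steps of every class in which one molecule becomes another (up to 26 non-hydrogen atoms), the middle one of the corrections is +0.1 kcal/mol; four in five stay between -1.6 kcal/mol and +3.1 kcal/mol; for a step whose class is not counted, that gives the rule by the count of molecules: the electronic reaction energy as it stands, margin 3.0 kcal/mol. Among 192 counted steps of this class the median correction is +1.5 kcal/mol; +0.5 kcal/mol to +2.6 kcal/mol holds four in five; the step told here stands inside that range. For a further step of the class: add 1.5 kcal/mol to its electronic reaction energy to obtain the one in free energy; margin 1.1 kcal/mol, which is that range's greatest distance from the median and holds at least four in five of the counted corrections; both margins are on the correction between the two kinds of energy, neither on the level's own error; this class's margin exceeds half of its median correction (1.1 kcal/mol against 1.5 kcal/mol): four in five counted steps are corrected the same way, by anything from +0.5 kcal/mol to +2.6 kcal/mol, so the class's rule gives the sign rather than the amount. Here the rule by the count of molecules leaves -21.7 kcal/mol as it stands, and the calculation gives -20.0 kcal/mol: a gap of 1.7 kcal/mol, inside that rule's margin of 3.0 kcal/mol. By the class's median, -21.7 kcal/mol plus 1.5 kcal/mol, the estimate for this step is -20.2 kcal/mol: a gap of 0.2 kcal/mol to the computed -20.0 kcal/mol, inside the class's margin of 1.1 kcal/mol; the nearer estimate is the class's.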